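A: `[Ni:3]([CH2:6][CH2:4]c1c(cc(cc1)[N+]([O-])=O)C(=O)Nc1nc2c(s1)cc(F)cc2)(<-[P:1](c1ccccc1)(c1ccccc1)c1ccccc1)[Cl:5]>>[NiH:3]<-1([Cl:5])(<-[CH2:6]=[CH:4]1c1c(cc(cc1)[N+](=O)[O-])C(Nc1sc2cc(ccc2n1)F)=O)<-[P:1](c1ccccc1)(c1ccccc1)c1ccccc1`

B: From the far end, a fluorine sits on the benzene ring of a benzothiazole, and the ring carbon between sulfur and nitrogen holds the amide nitrogen. That nitrogen also carries a hydrogen. The amide carbonyl joins a second benzene ring that bears a nitro group, and the ring carbon next to the amide holds C4. C4 is bonded to H4 and to C6, and C6 is bonded to Ni3. The coordinates and energies were taken from OrbMol v2, a neural network potential.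

A: What sits on the metal?

B: In the starting complex Ni3 holds triphenylphosphine and chloride. Though it is not drawn, at the start H4 and C4 are already held by Ni3, an agostic contact.

A: And what happens from there?

B: As drawn, the step is a beta-hydride elimination at nickel. In the drawing Ni3-H4 forms while C4-H4 breaks; C4 joins Ni3 as part of the bound alkene.

A: The forecaster saw the drawing, the kind of step, the method and a note on the starting form, but no number. It took the contact on the metal as having paid for much of the approach, leaving mainly a slide of the hydrogen onto nickel and a small rotation of the C6-C4 unit. It expected a first-row metal with a phosphine and a chloride to make the step easy. It judged the hydride comfortable opposite the weak-field chloride, with the alkene opposite the phosphine. The nitro-bearing ring, it reasoned, weakened the benzylic bond a little and made the emerging alkene a good acceptor of back-donation from the metal, though the ortho amide twisted the ring and crowded C4, which offset part of that gain. Such eliminations from an alkyl held in that way seemed to it mildly uphill, a carbon-hydrogen and a metal-carbon bond being traded for a metal-hydride bond and a side-on alkene. It placed the saddle late, near the product, with the hydrogen almost fully on the metal.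

B: Lengths first. At the outset C4-H4 comes to 1.23 Å. At the outset Ni3-C4 measures 2.09 Å. Ni3-H4 runs from 1.61 Å at the outset to 1.44 Å at the top and to 1.43 Å at the finish. For Ni3-H4 at the saddle the guess was 1.50 Å, 0.06 Å too long. The saddle-point length of C4-H4 is left out, as the method fixes it less well. Ni3-C6 is 1.89 Å at the outset and 2.00 Å at the top. C6-C4 passes from 1.47 Å at the outset to 1.40 Å at the top and to 1.36 Å at the finish. Ni3-P1 comes to 2.19 Å at the top, against 2.26 Å at the outset and 2.14 Å at the finish. At the outset Ni3-Cl5 is 2.16 Å, at the top 2.20 Å, at the finish 2.23 Å. At the start C6 stands across Ni3 from P1, at the end the former H4 from Cl5, and no rearranged form was calculated.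

A: And the energies?

B: OrbMol v2 was fitted to ωB97M-V/def2-TZVPD; a small network taught at that level on similar steps corrected the electronic energies. All three points were computed with paired spins, as a singlet. Barriers are counted from the starting minimum, as gas-phase electronic energy. The step takes a climb of 1.2 kcal/mol to the saddle point. The barrier comes from one starting conformer. For the barrier the forecast came to 6.0 kcal/mol, 4.8 kcal/mol too high. The end lies 1.7 kcal/mol below the start. On end minus start the forecaster offered 3.0 kcal/mol, which is 4.7 kcal/mol too high.

A: And the moving hydrogen?

B: Electronic energies include no zero-point energy, and a hydrogen moves in this step. With zero-point energy the forward barrier lies under one kcal/mol. One barrier of the step, forward or back, is near the method's error.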